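I begin with the drawing: `C1(CSC(C(=O)c2ccccc2)(SC1)C(c1ccccc1)=O)[OH:6].c1cc(N2CCCC2)cc[n+:8]1[C:7](=O)C(C)C.[O-:5]C(C(C)C)=O>>c1cc(ccc1)C(=O)C1(SCC([O:6][C:7](C(C)C)=O)CS1)C(c1ccccc1)=O.[OH:5]C(=O)C(C)C.[n:8]1ccc(N2CCCC2)cc1`. O6 carries H6 and sits on a ring carbon of the substrate. That ring has six members, two of them sulfur atoms. The carbon between the sulfur atoms bears two benzoyl groups. C7 carries a carbonyl oxygen and an isopropyl group, and it is bonded to N8 of the pyridinium ring. That ring has a pyrrolidine ring on the carbon opposite N8. O5 is the charged oxygen of the isobutyrate.

What must change? O6-C7 forms. H6-O5 forms. C7-N8 breaks. O6-H6 breaks. The step is an acyl transfer from an acyl pyridinium ion to an alcohol, with a carboxylate taking the proton.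

The forecaster had the drawings, the changing bonds, the method and what was asked, and no number. It pictured the reactants as a tight ion pair in the gas phase. It reasoned that this contact would stabilise the reactants and would keep the barrier from vanishing. The forecaster judged the acyl pyridinium a strong electrophile, though the pyrrolidino and isopropyl groups should blunt it. It expected the carboxylate to be a very strong base in the gas phase. The forecaster thought the secondary alcohol slightly deactivated by the two sulfur atoms, and it thought the isopropyl group would moderately impede the attack. The forecaster concluded that the barrier would come from the balance of these effects.

For the geometry, the forecaster reasoned that the alcohol would be a poor nucleophile until it had lost much of its proton. It expected O6-C7 to be partly formed at the saddle point. It expected H6 to sit between O6 and O5, with O6-H6 stretched close to shared.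

I anchor the breaking bonds: C7-N8 measuring 1.48 Å at the reactant end of the path, and O6-H6 measuring 1.00 Å at the reactant end of the path. I anchor the forming bonds too: O6-C7 measuring 1.36 Å at the end of the path, and H6-O5 measuring 0.98 Å at the path's end.

Now the transition state. The computed structure has lengths of 2.02 Å for O6-C7 and 1.13 Å for H6-O5 and 1.53 Å for C7-N8 and 1.30 Å for O6-H6 at the saddle point. On the forming carbon-oxygen bond, the forecast of 1.75 Å for O6-C7 was 0.27 Å too short. The forecast of 1.25 Å for O6-H6 proved 0.05 Å too short.

How far has each bond changed? Bond orders are Wiberg's, from GFN2-xTB. I read an O6-C7 bond order of 0.27 in the transition state, beside an O6-H6 bond order of 0.28. For the remaining pair I note an H6-O5 bond order of 0.54, beside a C7-N8 bond order of 0.83.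

How high is the step? A neural network potential named OrbMol v2 gave both geometries and energies. The potential stands in for ωB97M-V/def2-TZVPD. A small network taught on like steps at the potential's target DFT level adjusted the electronic energies and left the geometries unchanged. Values are gas-phase electronic energy, measured from the minimum at the start of the path; at the start of the path the molecules lie together as one complex. The computation yields a 6.7 kcal/mol barrier. The blind guess of 13.0 kcal/mol for the barrier came out 6.3 kcal/mol too high. A single conformer and arrangement of the partners was followed, and a lower one is not ruled out.

Where do the products lie? I arrive at a reaction energy that comes to -18.5 kcal/mol between the path's two minima, the products lying together as one complex. The electronic energies hold no zero-point energy, and a hydrogen moves in this step. At the end of this path the pyridine has left the carbon; a shallow tetrahedral adduct on the way is not ruled out at the reference level.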